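`c1ccc([C:1](=[O:7])/[CH:5]=[CH:8]\[O:9][SiH3:2])cc1`

Student: How does the silyl group get from one oxygen to the other in this molecule, and how high is the climb on the way?

Tutor: Begin with the bonds that have to be made and broken: O7-Si2 forms and O9-Si2 breaks. Write the reaction down in front of you: `c1ccc([C:1](=[O:7])/[CH:5]=[CH:8]\[O:9][SiH3:2])cc1>>c1ccc(/[C:1]([O:7][SiH3:2])=[CH:5]/[CH:8]=[O:9])cc1`. As drawn, from left to right, this step is a 1,5-shift of a silyl group between the two oxygens of a silyl enol ether of a 1,3-dicarbonyl compound.

Now read the left side slowly, atom by atom. C1 carries the phenyl ring and is double-bonded to O7. C1 is also joined to C5, C5 is double-bonded to C8, and C8 carries O9. O9 in turn carries Si2 with its three hydrogens. So the two oxygens stand at the two ends of a chain of five atoms: O7, C1, C5, C8, O9. Read the right side the same way. Si2 is bonded to O7, O9 is a carbonyl oxygen on C8, and the phenyl ring is still on C1. The drawing also rewrites the chain between the oxygens: C1-C5 rises to a double bond, C8-O9 rises to a double bond, O7-C1 drops to a single bond, and C5-C8 drops to a single bond.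

Now walk along the path. The path runs in one stage. To read the numbers on the way, you need two conventions. The level here is B3LYP-D3(BJ)/def2-SVP in the gas phase and the kind of energy electronic energy, save where another is named; a barrier is measured from the minimum at the reactant end of the path. The bond orders are of Wiberg's kind, in the IAO basis.

Keep your eye on Si2 and on the two oxygens, O7 and O9. In the calculation, the point at 1% of the stretch of the path in which the bonds change has an electronic energy at B3LYP-D3(BJ)/def2-SVP in the gas phase of 0.3 kcal/mol above the minimum at the reactant end of the path, with 2.34 Å for O7-Si2 (bond order 0.17), 1.74 Å for O9-Si2 (0.68).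

Where does the transition state lie? The transition state is reached at 57% of the stretch of the path in which the bonds change. The two forming and breaking bonds have made 50% of their change in bond order at the transition state, on average: by that measure (under 40% early, over 60% late) it is central; where it lies on the way, in per cent of the stretch, is another measure.

How high does the path stand at that transition state? The climb comes out as a barrier above the minimum at the reactant end of the path, in electronic energy at B3LYP-D3(BJ)/def2-SVP in the gas phase that comes to 5.3 kcal/mol. Beside it stands a barrier above the minimum at the reactant end of the path, in electronic energy at ωB97M-V/def2-TZVP//B3LYP-D3(BJ)/def2-SVP in the gas phase that comes to 5.6 kcal/mol.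

Now look at O9 and Si2 once more, and at O7 at the other end of the chain. Next along the path, the point at 76% of the stretch of the path in which the bonds change has an electronic energy at B3LYP-D3(BJ)/def2-SVP in the gas phase of 2.8 kcal/mol above the minimum at the reactant end of the path, with 1.81 Å for O7-Si2 (bond order 0.59), 2.02 Å for O9-Si2 (0.34). From the point at 76% of that stretch the energy has 2.0 kcal/mol yet to fall to the minimum at the product end of the path. For this step the calculation finds a reaction energy between the minima at the two ends of the path, in electronic energy at B3LYP-D3(BJ)/def2-SVP in the gas phase that comes to 0.8 kcal/mol.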